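What happens to the atoms in `CC(=O)[C:9]#[N+:5][S-:8].CN(C)C(=O)[C:4]#[N:3]>>CC(=O)[c:9]1[n:5][s:8][c:4](C(=O)N(C)C)[n:3]1`?

Two bonds have to be made, C9-N3 and S8-C4, and the drawing shows none that breaks. The step drawn here, read from left to right, is a 1,3-dipolar cycloaddition of a nitrile sulfide to a cyano group. Take the left side one molecule at a time. The nitrile sulfide `CC(=O)[C:9]#[N+:5][S-:8]` holds a chain of three atoms, C9, N5 and S8, with a formal positive charge on N5 and a formal negative charge on S8. C9 and S8 are the two ends of that chain. An acetyl group sits on C9, and S8 bears no substituent. The second molecule, `CN(C)C(=O)[C:4]#[N:3]`, has a cyano group made of C4 and N3, joined by a triple bond. The dimethylamide group sits on C4, and N3 bears no substituent. The new C9-N3 bond joins the acetyl-bearing carbon to the cyano nitrogen, and the new S8-C4 bond joins the sulfur to the cyano carbon. On the right stands one molecule, `CC(=O)[c:9]1[n:5][s:8][c:4](C(=O)N(C)C)[n:3]1`, with a five-membered ring of one sulfur, two nitrogen and two carbon atoms. Going round that ring, the atoms come in the order C9, N5, S8, C4, N3. The formal charges on N5 and S8 are gone. C9-N5 and N3-C4, triple bonds on the left, are ring bonds on the right, each no longer triple. Every heavy atom of the two reactants appears in this product, and no by-product stands on the right.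

Geometries, harmonic frequencies and energies are all computed at B3LYP-D3(BJ)/def2-SVP in the gas phase; for both reaction energies the reactant side's energy is taken off the product side's: a difference between the separate, relaxed molecules of the two sides; in this class two molecules become one. A correction of +3.9 kcal/mol leads from this step's reaction energy of -57.6 kcal/mol in electronic energy to -53.7 kcal/mol with zero-point energy. Every vibration keeps some energy even at absolute zero, its zero-point energy; where two molecules join, part of their translation and rotation turns into new vibrations, which add to the product side's zero-point energy. Across all classes, over 22,029 computed steps in which two molecules become one (none larger than 28 non-hydrogen atoms), the median of the corrections is +4.5 kcal/mol and four in five fall between +3.4 kcal/mol and +5.6 kcal/mol; where no class is known, add 4.5 kcal/mol to the electronic reaction energy and keep a margin of 1.1 kcal/mol. That count is mostly of cycloadditions, though, and a whole class of any kind can lie outside its margin. Within the class, over 61 counted steps, the correction has its median at +3.7 kcal/mol; +3.4 kcal/mol to +4.9 kcal/mol holds four of five; the step told here stands inside that range. For a further step of the class: add 3.7 kcal/mol to its electronic reaction energy to obtain the one with zero-point energy; margin 1.2 kcal/mol, as far as that range reaches from the median; what the margin covers is the correction's spread, not the error of a reaction energy. Here the rule by the count of molecules yields -53.1 kcal/mol and the calculation -53.7 kcal/mol: a gap of 0.6 kcal/mol, inside that rule's margin of 1.1 kcal/mol. The class's rule on this step: -57.6 kcal/mol plus 3.7 kcal/mol gives -53.9 kcal/mol, 0.2 kcal/mol from the computed -53.7 kcal/mol, inside the class's margin of 1.2 kcal/mol; the nearer estimate is the class's.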